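What sits at the reacting atoms? In `C[C:4](O[CH:2](N)[CH:1]=O)=[O:8]>>C[C:4]1([O:8][CH:1]=O)O[CH:2]1N` the carbon C2 bears an amino group and one hydrogen, and it stands between the aldehyde carbon C1 and the oxygen of an ester. What changes in this step is this: a carbon-carbon bond forms, a carbon-oxygen bond forms, a carbon-carbon bond breaks and a carbon-oxygen double bond becomes a single bond; the class of this step holds steps that start from one molecule, taken from two public data sets and computed anew, that share one pattern of such changes with it. The class takes in which changing bonds share an atom and leaves out all else in a structure; in size the members go up to 10 non-hydrogen atoms.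

What is the reactant? It is one open-chain molecule, an acetate ester whose alcohol carbon is C2. C4 is the ester's carbonyl carbon, with a methyl group, the double-bonded O8 and the ester oxygen on it. C1 bears one hydrogen and its own carbonyl oxygen.

Which bonds change between these atoms? C2-C1 breaks, and C1-O8 forms, which moves the aldehyde carbon from C2 onto the carbonyl oxygen of the ester. C2-C4 forms in the same step, and C4-O8 drops to a single bond. At the saddle point the reacting atoms C1, C2, C4 and O8 form a ring of four atoms.

What is new in the product? In `C[C:4]1([O:8][CH:1]=O)O[CH:2]1N` a three-membered ring joins C2, C4 and the ester oxygen, with the amino group on C2. C4 now bears a formate group through O8, beside its methyl group, and C1 is the carbon of that formate.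

Electronic energies in the gas phase, barriers from the minimum at the reactant end of the path; both levels on geometries from B3LYP-D3(BJ)/def2-SVP. From M06-2X/def2-TZVP to ωB97M-V/def2-TZVP this step's barrier goes from 80.7 kcal/mol to 81.1 kcal/mol: by +0.4 kcal/mol. Of its class 119 steps are computed alike: for them that move has a median of +0.6 kcal/mol, and eight of ten lie between -1.3 kcal/mol and +2.0 kcal/mol: this step lies inside that span. Here the allowance outweighs the class's median move, +0.6 kcal/mol; what carries over to a next step computed alike is the barrier at M06-2X/def2-TZVP plus the class's median, with an allowance of 1.9 kcal/mol, as an estimate of the barrier at ωB97M-V/def2-TZVP: it held in eight of ten or more of these steps. If nothing is added, this step's barrier at M06-2X/def2-TZVP is 0.4 kcal/mol off the one at ωB97M-V/def2-TZVP; with the median added the sum reads 81.3 kcal/mol and misses by 0.2 kcal/mol: within the allowance. This step belongs to the 119 steps counted.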